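One group is all that separates these two reactions: the aldehyde carries a dimethylcarbamoyl group in one member and a 4-bromophenyl group in the other. Here is the dimethylcarbamoyl member as drawn: `FC(F)(F)[C:9]([CH:5]=[CH2:2])=[CH2:3].CN(C)C(=O)C[CH:8]=[O:6]>>CN(C)C(=O)C[C@H:8]1[CH2:2][CH:5]=[C:9](C(F)(F)F)[CH2:3][O:6]1`. The diene stays the same, `FC(F)(F)[C:9]([CH:5]=[CH2:2])=[CH2:3]`, and in the 4-bromophenyl member the aldehyde `CN(C)C(=O)C[CH:8]=[O:6]` gives way to `Brc1ccc(C[CH:8]=[O:6])cc1`.

Where does the changed group sit? Read it off the labels. C8 is the aldehyde carbon and O6 is its oxygen. C2 and C3 are the two ends of the diene, and the trifluoromethyl group stands on C9. Two bonds form, C2-C8 and C3-O6, and a six-membered ring closes. C8-O6 drops to a single bond, C2-C5 and C9-C3 drop to single bonds, and C5-C9 rises to a double bond. The group itself stands on the methylene carbon joined to C8. You see, then, that it sits next to an atom that gains a bond, and on no reacting atom.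

So what are your open questions? What does this change do to the barrier? What happens at each transition state? Where does each step end?

Take the energies now, and note their basis: unless something else is named, barriers are counted from the separated molecules and given in electronic energy, in the gas phase, at ωB97M-V/def2-TZVP//B3LYP-D3(BJ)/def2-SVP. In the calculation, from the dimethylcarbamoyl member to the 4-bromophenyl member the barrier in electronic energy above the separated molecules at ωB97M-V/def2-TZVP//B3LYP-D3(BJ)/def2-SVP in the gas phase goes up by 1.1 kcal/mol, from 21.5 kcal/mol to 22.6 kcal/mol.

Next, the two transition states. You need a yardstick for the progress of a bond, and here it is: bond orders are Wiberg bond orders in the IAO basis, at B3LYP-D3(BJ)/def2-SVP. The group stands next to C8. The bond to ask about now is C2-C8, and then C3-O6. How far has each come in the two members, and how evenly do they change? For these questions, the two members are about the same in the mean share of their change in bond order that the two forming bonds have made, the share of its change in bond order that C2-C8 has made, the share of its change in bond order that C3-O6 has made and the synchronicity, all at the transition state.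

And where does each transition state stand on its path? Computed for this pair, the transition state is central in both members.

Now follow the path down to the ring. Where does each step end? For the two products, the reaction energy in electronic energy between the separate, relaxed molecules of the two sides at ωB97M-V/def2-TZVP//B3LYP-D3(BJ)/def2-SVP in the gas phase for the dimethylcarbamoyl member, -31.7 kcal/mol, and that for the 4-bromophenyl member, -31.4 kcal/mol, are about the same.

What remains for you to compare? Look at the two barriers once again, this time from the calculation that supplied the geometries: the barrier in electronic energy above the separated molecules at B3LYP-D3(BJ)/def2-SVP in the gas phase for the dimethylcarbamoyl member, 15.3 kcal/mol, is lower than that for the 4-bromophenyl member, 16.9 kcal/mol.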